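Bonds to make and break, as the drawing `O=C1CC[N+:7](=[CH2:4])[N-:5]1.CO[C:9]#[CH:3]>>CO[C:9]1=[CH:3][N:5]2C(=O)CC[N:7]2[CH2:4]1` has them: C4-C9 forms and N5-C3 forms, and no bond is drawn as lost outright. C4-N7 drops to a single bond, and C9-C3 drops from triple to double. C4 is the methylene end of `[CH2:4]=[N+:7]1CCC(=O)[N-:5]1`, N5 is the negatively charged ring nitrogen beside the carbonyl group, and the alkyne `[CH:3]#[C:9]OC` carries its methoxy group on C9, with C3 as the terminal carbon. As drawn, from left to right, this step is a 1,3-dipolar cycloaddition of an azomethine imine to an alkyne.

A sceptic wants to know what "the barrier" of this step refers to before accepting any figure. Which kind of energy is meant? From which zero is it counted? The saddle point is one structure, and several correct numbers belong to it.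

Unless something else is named, an energy here is an electronic energy at ωB97M-V/def2-TZVP on geometries from B3LYP-D3(BJ)/def2-SVP in the gas phase and a barrier is counted from the separated molecules. Taken that way, the saddle point stands at a barrier of 9.9 kcal/mol in electronic energy above the separated molecules at ωB97M-V/def2-TZVP//B3LYP-D3(BJ)/def2-SVP in the gas phase. What happens once the vibrations receive their zero-point energy? The saddle point then carries a barrier of 11.0 kcal/mol in electronic energy with zero-point energy above the separated molecules at ωB97M-V/def2-TZVP//B3LYP-D3(BJ)/def2-SVP in the gas phase. And enthalpy? That kind of energy brings a barrier of 10.4 kcal/mol in enthalpy above the separated molecules at ωB97M-V/def2-TZVP//B3LYP-D3(BJ)/def2-SVP in the gas phase.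

Free energy needs two further choices, the handling of soft vibrations and the standard state, and each has to be named. Taken harmonically, the calculation has a barrier of 23.7 kcal/mol in free energy (harmonic, 1 atm) above the separated molecules at ωB97M-V/def2-TZVP//B3LYP-D3(BJ)/def2-SVP in the gas phase. The treatment of low modes after Grimme gives each vibration an entropy between that of a harmonic oscillator and that of a free rotor, the softer the vibration the closer to the rotor, while zero-point energy and enthalpy stay harmonic. With that treatment the count comes to a barrier of 23.8 kcal/mol in free energy (low modes after Grimme, 1 atm) above the separated molecules at ωB97M-V/def2-TZVP//B3LYP-D3(BJ)/def2-SVP in the gas phase. What does the standard state do? The molar standard state, taken harmonically, yields a barrier of 21.8 kcal/mol in free energy (harmonic, 1 M) above the separated molecules at ωB97M-V/def2-TZVP//B3LYP-D3(BJ)/def2-SVP in the gas phase. With the low modes after Grimme it yields a barrier of 21.9 kcal/mol in free energy (low modes after Grimme, 1 M) above the separated molecules at ωB97M-V/def2-TZVP//B3LYP-D3(BJ)/def2-SVP in the gas phase.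

So far every figure has started from the separated molecules. The two partners also form a complex, and a sceptic asks what the count looks like from there. Starting at that complex, the saddle point stands at a barrier of 15.6 kcal/mol in electronic energy above the complex of the two partners at ωB97M-V/def2-TZVP//B3LYP-D3(BJ)/def2-SVP in the gas phase. The harmonic molar free energy gives a barrier of 19.6 kcal/mol in free energy (harmonic, 1 M) above the complex of the two partners at ωB97M-V/def2-TZVP//B3LYP-D3(BJ)/def2-SVP in the gas phase. How far apart do the two zeros lie? Counted from the complex of the two partners the barrier in electronic energy at B3LYP-D3(BJ)/def2-SVP in the gas phase is 6.8 kcal/mol higher than counted from the separated molecules. Keep basis-set superposition in mind: with a double-zeta basis, partners that sit close use each other's basis functions, so the complex and the saddle point both come out a few kcal/mol too low relative to the separated molecules.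

Where does the step lead? The path shows a reaction energy that comes to -61.1 kcal/mol in electronic energy between the minima at the two ends of the path at B3LYP-D3(BJ)/def2-SVP in the gas phase. The step ends with a reaction energy that comes to -60.7 kcal/mol in electronic energy between the minima at the two ends of the path at ωB97M-V/def2-TZVP//B3LYP-D3(BJ)/def2-SVP in the gas phase.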